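`CC(=O)[C@@H:2]1[O:5][CH:6]=[C:3]1C`

Study notes on one ring opening, ten groups. Bonds to track: O5-C2 breaks, O5-C6 rises to a double bond, C3-C2 rises to a double bond, and C6-C3 drops to a single bond. One bond breaks, none forms as drawn, and the other three only change order. Each reactant is drawn as a four-membered ring with one oxygen and one carbon-carbon double bond. Each product is an open chain. The acetyl member serves as my template: `CC(=O)[C@@H:2]1[O:5][CH:6]=[C:3]1C>>CC(=O)/[CH:2]=[C:3](\C)[CH:6]=[O:5]`. Read across the arrow, the chain runs O5, C6, C3, C2, with a double bond at each end.

The frame stays the same in all ten. C2 is joined to O5 and to C3, C3 carries a methyl group, and C6 carries a hydrogen. What differs is the group on C2, which sits directly on an atom of the breaking bond.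

Sorting by what touches C2 gives four sets. Three members attach a halogen straight to C2: fluoro `CC1=CO[C@H]1F`, bromo `CC1=CO[C@H]1Br` and chloro `CC1=CO[C@H]1Cl`. Three attach a six-membered ring through one of its carbons: 4-pyridyl `CC1=CO[C@H]1c1ccncc1`, with the ring nitrogen opposite the attachment point; 4-nitrophenyl `CC1=CO[C@@H]1c1ccc([N+](=O)[O-])cc1`, with the nitro group opposite; and pentafluorophenyl `CC1=CO[C@@H]1c1c(F)c(F)c(F)c(F)c1F`, with fluorine on each remaining ring carbon. Three attach a saturated carbon: tert-butyl `CC1=CO[C@@H]1C(C)(C)C`, difluoromethyl `CC1=CO[C@H]1C(F)F` and methyl `CC1=CO[C@@H]1C`. The acetyl member stands alone, attached through a carbonyl carbon, `CC(=O)[C@@H]1OC=C1C`.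

So, two questions to keep in view. How high is the climb for each group? And what else changes from member to member along with it?

For everything below, energies are given in electronic energy at ωB97M-V/def2-TZVP//B3LYP-D3(BJ)/def2-SVP in the gas phase, unless something else is named, and a barrier is counted from the reactant at its lowest located minimum. In the calculation, the barrier in electronic energy above the reactant at its lowest located minimum at ωB97M-V/def2-TZVP//B3LYP-D3(BJ)/def2-SVP in the gas phase for the fluoro member, 23.7 kcal/mol, is lower than that for the acetyl member, 31.4 kcal/mol. For the 4-pyridyl and bromo members, the barrier in electronic energy above the reactant at its lowest located minimum at ωB97M-V/def2-TZVP//B3LYP-D3(BJ)/def2-SVP in the gas phase for the bromo member, 25.2 kcal/mol, is lower than that for the 4-pyridyl member, 26.4 kcal/mol. With the chloro and pentafluorophenyl members, the barrier in electronic energy above the reactant at its lowest located minimum at ωB97M-V/def2-TZVP//B3LYP-D3(BJ)/def2-SVP in the gas phase for the chloro member, 24.4 kcal/mol, and that for the pentafluorophenyl member, 24.9 kcal/mol, are about the same. The tert-butyl and difluoromethyl members both have a saturated carbon on C2, and the barrier in electronic energy above the reactant at its lowest located minimum at ωB97M-V/def2-TZVP//B3LYP-D3(BJ)/def2-SVP in the gas phase for the difluoromethyl member, 33.3 kcal/mol, is higher than that for the tert-butyl member, 28.6 kcal/mol. For the methyl and 4-nitrophenyl members, the calculation has it that the barrier in electronic energy above the reactant at its lowest located minimum at ωB97M-V/def2-TZVP//B3LYP-D3(BJ)/def2-SVP in the gas phase for the 4-nitrophenyl member, 25.9 kcal/mol, is lower than that for the methyl member, 27.7 kcal/mol. These ten barriers span a range of 9.6 kcal/mol between the lowest and the highest value of the barrier in electronic energy above the reactant at its lowest located minimum at ωB97M-V/def2-TZVP//B3LYP-D3(BJ)/def2-SVP in the gas phase in the series.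

Now the energy of the whole step, set by set. The halogen set gives a reaction energy for the fluoro member of -23.4 kcal/mol in electronic energy between the separate, relaxed molecules of the two sides at ωB97M-V/def2-TZVP//B3LYP-D3(BJ)/def2-SVP in the gas phase, a reaction energy for the bromo member of -25.9 kcal/mol in electronic energy between the separate, relaxed molecules of the two sides at ωB97M-V/def2-TZVP//B3LYP-D3(BJ)/def2-SVP in the gas phase and a reaction energy for the chloro member of -26.3 kcal/mol in electronic energy between the separate, relaxed molecules of the two sides at ωB97M-V/def2-TZVP//B3LYP-D3(BJ)/def2-SVP in the gas phase. The ring set gives a reaction energy for the 4-pyridyl member of -26.0 kcal/mol in electronic energy between the separate, relaxed molecules of the two sides at ωB97M-V/def2-TZVP//B3LYP-D3(BJ)/def2-SVP in the gas phase, a reaction energy for the 4-nitrophenyl member of -23.0 kcal/mol in electronic energy between the separate, relaxed molecules of the two sides at ωB97M-V/def2-TZVP//B3LYP-D3(BJ)/def2-SVP in the gas phase and a reaction energy for the pentafluorophenyl member of -28.0 kcal/mol in electronic energy between the separate, relaxed molecules of the two sides at ωB97M-V/def2-TZVP//B3LYP-D3(BJ)/def2-SVP in the gas phase. The saturated-carbon set gives a reaction energy for the tert-butyl member of -18.1 kcal/mol in electronic energy between the separate, relaxed molecules of the two sides at ωB97M-V/def2-TZVP//B3LYP-D3(BJ)/def2-SVP in the gas phase, a reaction energy for the difluoromethyl member of -22.8 kcal/mol in electronic energy between the separate, relaxed molecules of the two sides at ωB97M-V/def2-TZVP//B3LYP-D3(BJ)/def2-SVP in the gas phase and a reaction energy for the methyl member of -25.8 kcal/mol in electronic energy between the separate, relaxed molecules of the two sides at ωB97M-V/def2-TZVP//B3LYP-D3(BJ)/def2-SVP in the gas phase. The acetyl member gives a reaction energy for the acetyl member of -25.0 kcal/mol in electronic energy between the separate, relaxed molecules of the two sides at ωB97M-V/def2-TZVP//B3LYP-D3(BJ)/def2-SVP in the gas phase. Does the reaction energy go along with the barrier here?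

Among the ten members, in seventeen of the twenty-six pairs that differ in both, the lower barrier in electronic energy above the reactant at its lowest located minimum at ωB97M-V/def2-TZVP//B3LYP-D3(BJ)/def2-SVP in the gas phase goes with the lower reaction energy between the separate, relaxed molecules of the two sides, in the other nine with the higher: the two do not go one way together; in eleven further pairs the barrier differs though the reaction energy does not.

Next comes C2 itself, the atom that holds the varied group. Bond orders are Wiberg bond orders in the IAO basis and charges are IAO charges, at B3LYP-D3(BJ)/def2-SVP. The halogen set shows 0.34 e on C2 at the transition state of the fluoro member, -0.01 e on C2 at the transition state of the bromo member and 0.04 e on C2 at the transition state of the chloro member. The three ring groups show 0.06 e on C2 at the transition state of the 4-pyridyl member, 0.06 e on C2 at the transition state of the 4-nitrophenyl member and 0.05 e on C2 at the transition state of the pentafluorophenyl member. For the saturated carbons the optimised structures have 0.10 e on C2 at the transition state of the tert-butyl member, 0.04 e on C2 at the transition state of the difluoromethyl member and 0.10 e on C2 at the transition state of the methyl member. The acetyl member has 0.03 e on C2 at the transition state of the acetyl member. Does the charge on C2 at the transition state go along with the barrier here?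

Among the ten members, in fourteen of the twenty-seven pairs that differ in both, the lower barrier in electronic energy above the reactant at its lowest located minimum at ωB97M-V/def2-TZVP//B3LYP-D3(BJ)/def2-SVP in the gas phase goes with the more positive charge on C2 at the transition state, in the other thirteen with the more negative: the two do not go one way together; in ten further pairs the barrier differs though that charge does not.

Now the breaking bond, O5-C2. Where along the path does each saddle point sit? The transition state is central in all ten members. Two members with a saturated carbon on C2 make a useful pair for this bond. For the first, O5-C2 has made 50% of its change in bond order at the transition state of the tert-butyl member. For the second, O5-C2 has made 43% of its change in bond order at the transition state of the difluoromethyl member. The distances in those two structures are O5-C2 at 2.02 Å at the transition state of the tert-butyl member and O5-C2 at 1.96 Å at the transition state of the difluoromethyl member.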